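A: The problem as it is set. The reactant fragments into three molecules: `C/[C:9](=[N:8]\[H])[O:7][CH2:6][CH:2]=O>>C[C:9]#[N:8].O=[CH2:2].[O:7]=[CH2:6]`. How high is the barrier above the reactant, and which of C9-O7 and C2-H8 stands further along at the transition state?

Bond orders (Wiberg, IAO basis) and IAO charges are ours, at B3LYP-D3(BJ)/def2-SVP on the geometries of the data set of Grambow, Pattanaik and Green, as is any energy named at that level. The saddle point and the energies at B97-D3/def2-mSVP are that set's own: electronic energies with zero-point energy in the gas phase, each side as the set optimised it, the molecules of a side together as one complex. The set checked that the motion of the imaginary mode fits the bonds that change, and it reports no path followed down from the saddle point.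

B: Which bonds does the drawing make you change?

A: H8 sits on the imine nitrogen N8, and C2 is the aldehyde carbon. C2-H8 forms, while N8-H8, C9-O7 and C6-C2 break. In the drawn products C9-N8 is the triple bond of the cyano group and O7-C6 a carbonyl double bond. The atoms H8, N8, C9, O7, C6 and C2 make a ring of six.

B: What would one guess from the structures alone?

A: The forecaster reasoned that two sigma bonds have to be paid for at once. It reasoned further that the aldehyde carbon should be a poor acceptor for a hydrogen, so the barrier was expected above that of a plain retro-ene step. The forecaster thought that carbon-carbon cleavage would be the costliest part, so C6-C2 should be strongly stretched. The hydrogen was expected roughly between nitrogen and carbon, and the forecaster pictured it somewhat closer to N8.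

B: And the height?

A: The calculation gives a barrier of 61.4 kcal/mol above the reactant. On that number: the blind forecast of 44.0 kcal/mol for the barrier was 17.4 kcal/mol too low.

B: What about the other side?

A: The calculation gives a reaction energy that comes to 17.8 kcal/mol. For the way back it gives a reverse barrier above the products' complex that comes to 43.6 kcal/mol.

B: Now the geometry of the ring.

A: The saddle point shows C2-H8 at 1.32 Å and N8-H8 at 1.34 Å and C9-O7 at 1.94 Å and C6-C2 at 2.07 Å at the transition state, with a single imaginary frequency of 1107i cm-1. On the bond from nitrogen to hydrogen: the blind forecast of 1.30 Å for N8-H8 at the transition state was 0.04 Å too short, which counts as a hit. On the carbon-carbon bond: the forecast of 2.15 Å for C6-C2 was 0.08 Å too long, which counts as a hit.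

B: How far has each of the two bonds in question come?

A: By bond order, C9-O7 has made 68% of its change in bond order, and C2-H8 has made 50% of its change in bond order. Over all four, on average the four forming and breaking bonds stand at 60% of their change in bond order, and this is a central transition state.

In short: a barrier of 61.4 kcal/mol above the reactant at B97-D3/def2-mSVP; C9-O7 further along than C2-H8 at the transition state.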